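The forecaster could see the structures, the bonds that change, the level and the medium; it could see no number of the calculation, neither an energy nor a length. The step as drawn is `CC(C)[S@:7](=[O:8])[S:1][CH2:3]Cc1ccccc1>>CC(C)[S:7][OH:8].c1ccc(C[CH:3]=[S:1])cc1`. As drawn, from left to right, this step is a syn elimination of a thiosulfinate over five centres, giving a thiocarbonyl compound and a sulfenic acid.

What do the structures themselves say? S7 carries the isopropyl group and O8, and it is bonded to S1. S1 is bonded to C3, and C3 carries H3 and the benzyl group. Reading across the arrow, H3-C3 breaks, H3-O8 forms and S1-S7 breaks. C3-S1 rises to a double bond, and S7-O8 drops to a single bond. The sulfenic acid keeps the isopropyl group on S7, and the thiocarbonyl compound keeps the benzyl group on C3.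

What should the path look like to somebody with only this in hand? The forecaster pictured O8 reaching back over a ring of five atoms to take H3 from C3. It expected S1-S7 to give way in that same concerted event. The forecaster reasoned that a sulfur-sulfur bond should be weaker and longer than a carbon-sulfur bond, and that it should be easier to stretch. The forecaster judged that the elimination should therefore be facile, and it guessed a figure for the barrier from that. It also guessed a distance for H3-O8 and one for S1-S7 at the saddle point. It expected balanced progress of the hydrogen transfer and of the stretching of S1-S7, and it inferred a central transition state.

How high is the climb to the saddle point? Here the level is ωB97M-V/def2-TZVP//B3LYP-D3(BJ)/def2-SVP in the gas phase, energies are told in free energy (harmonic, 1 atm) and a barrier is measured from the minimum at the reactant end of the path, save where something else is named. One set of structures, the saddle point and the minima on both sides as optimised at B3LYP-D3(BJ)/def2-SVP, gives a barrier in free energy (harmonic, 1 atm) above the minimum at the reactant end of the path in the gas phase of 14.1 kcal/mol at B3LYP-D3(BJ)/def2-SVP, 15.3 kcal/mol at B3LYP/6-31G(d), 21.9 kcal/mol at B3LYP-D3(BJ)/def2-TZVP, 18.5 kcal/mol at M06-2X/6-311+G(d,p) and 25.2 kcal/mol at ωB97M-V/def2-TZVP. The blind forecast of 30.0 kcal/mol for the barrier in free energy (harmonic, 1 atm) above the minimum at the reactant end of the path at ωB97M-V/def2-TZVP//B3LYP-D3(BJ)/def2-SVP in the gas phase was 4.8 kcal/mol too high.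

What does the whole step cost? It comes with a reaction energy of 16.3 kcal/mol at ωB97M-V/def2-TZVP//B3LYP-D3(BJ)/def2-SVP in the gas phase, in free energy (harmonic, 1 atm), between the minima at the two ends of the path.

Now the hydrogen in transit and its new partner, O8. The optimised path has H3-O8 measuring 0.98 Å at the product end of the path and H3-O8 measuring 1.21 Å at the transition state. The forecast of 1.35 Å for H3-O8 was 0.14 Å too long. The carbon side of the same transfer shows H3-C3 measuring 1.10 Å at the reactant end of the path and H3-C3 measuring 1.40 Å at the transition state.

What of the sulfur-sulfur bond, whose rupture leaves S7 and S1 in separate products? The computed structures give S1-S7 measuring 2.24 Å at the reactant end of the path and S1-S7 measuring 2.59 Å at the transition state. The forecast of 2.60 Å for S1-S7 was 0.01 Å too long, which counts as a hit.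

What do the bonds look like in terms of their orders at the saddle point? The bond orders are of Wiberg's kind, in the IAO basis and the charges are IAO charges, at B3LYP-D3(BJ)/def2-SVP. Around the hydrogen the calculation has a bond order of 0.47 for H3-O8 at the transition state and a bond order of 0.41 for H3-C3. The bond order of H3-C3 at the transition state, 0.41, and that of S1-S7, 0.41, are about the same. The two bonds that link the same atoms on both sides of the arrow carry a bond order of 1.38 for C3-S1 at the transition state and a bond order of 1.08 for S7-O8.

Where does the charge sit along the ring? The oxygen end has -0.81 e on O8 at the reactant end of the path and -0.65 e on O8 at the transition state. Its sulfur neighbour has 0.94 e on S7 at the reactant end of the path and 0.65 e on S7 at the transition state. The hydrogen in transit has 0.16 e on H3 at the reactant end of the path and 0.24 e on H3 at the transition state. At the other sulfur the values are -0.12 e on S1 at the reactant end of the path and -0.04 e on S1 at the transition state.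

How do the bond changes fit together along the path, and where does the saddle point stand among them? Along the path the bonds change in one stage, and along the path H3-C3 and H3-O8 change together. H3-O8 has made 57% of its change in bond order at the transition state, and H3-C3 has made 58% of its change in bond order. At the transition state, H3-C3 and H3-O8 are about equally far along. For the sulfur-sulfur bond, S1-S7 has made 51% of its change in bond order at the transition state. The three forming and breaking bonds have made 55% of their change in bond order on average. The three bonds come with a synchronicity of 0.96 at the transition state. The blind forecast that the transition state would be central holds: the saddle point is central.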